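`C=C[C:6]#[N+:5][O-:8].C[C:3](c1ncco1)=[O:7]>>C=C[C:6]1=[N:5][O:8][C@@:3](C)(c2ncco2)[O:7]1`

`Br[C:6]#[N+:5][O-:8].C[C:3](c1ncco1)=[O:7]>>C[C@@:3]1(c2ncco2)[O:8][N:5]=[C:6](Br)[O:7]1`

One class holds both reactions shown: taken from left to right as drawn, either one is a 1,3-dipolar cycloaddition of a nitrile oxide to a carbonyl group.

Both the vinyl member and the bromo member start from one ketone, with a methyl group and an oxazole ring on its carbonyl carbon C3, and with O7 as the carbonyl oxygen. The partner on the left-hand side is a nitrile oxide in each case, a chain of C6, N5 and O8, with a formal plus charge on N5 and a formal minus charge on O8. On the right-hand side each member has one neutral molecule, a five-membered ring running C3, O8, N5, C6, O7 and back to C3. In both members, two bonds form: C6-O7 and O8-C3. No bond breaks outright as drawn. C6-N5 drops from a triple to a double bond, and O7-C3 drops to a single bond. The formal charges on N5 and O8 are gone. The one group that is changed stands on C6: a vinyl group in the vinyl member, a bromine atom in the bromo member. On both sides of each reaction it is bonded directly to C6, an atom whose bonds change, and on the right-hand side it lies outside the new ring.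

The four numbers rest on the structures optimised at B3LYP-D3(BJ)/def2-SVP; only the level changes; the reaction energies stay electronic and in the gas phase; both reaction energies are defined alike: the difference between the separate, relaxed molecules of the two sides, with the left-hand side subtracted; which member has the lower, that is the more negative, reaction energy is said only for differences above 1.0 kcal/mol.

At B3LYP-D3(BJ)/def2-SVP the reaction energy of the vinyl member is -29.9 kcal/mol and that of the bromo member -32.2 kcal/mol: the bromo member is lower in reaction energy by 2.3 kcal/mol.

The vinyl member has a reaction energy of -38.4 kcal/mol at ωB97M-V/def2-TZVP, the bromo member one of -41.5 kcal/mol; the bromo member's reaction energy is the lower of the two, by 3.1 kcal/mol.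

Subtracting the vinyl member's reaction energy from the bromo member's gives the energy of a formal exchange: the bromo member's reaction forwards, the vinyl member's backwards.

As the level changes, the vinyl member's reaction energy shifts by -8.5 kcal/mol, the bromo member's by -9.3 kcal/mol: the difference goes from -2.3 kcal/mol to -3.1 kcal/mol, a change of 0.8 kcal/mol.

The count for this class covers 42 pairs built from 42 reactions: signs aside, the median is 7.8 kcal/mol for a reaction energy's shift and 1.2 kcal/mol for a difference's change, and 1.5 kcal/mol bounds the change in eight pairs out of ten; a lower member is named at B3LYP-D3(BJ)/def2-SVP in 40 pairs; at ωB97M-V/def2-TZVP that member stays lower in 39, gives way in none, and the call is too close in 1; this pair was itself counted.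

In the case of one more pair from this class, the difference at B3LYP-D3(BJ)/def2-SVP serves as the estimate at ωB97M-V/def2-TZVP, to within 1.5 kcal/mol eight times out of ten; the ranking is kept in 39 of 40 ranked pairs; single reaction energies are shifted at least twice as much, 7.8 kcal/mol against 1.2 kcal/mol in the median; the accuracy of either level is not what these counts test.

This pair's own difference changes by 0.8 kcal/mol between the two settings, within the rule's 1.5 kcal/mol; the ranking is the same both times: the bromo member lies lower at B3LYP-D3(BJ)/def2-SVP and at ωB97M-V/def2-TZVP.

How often such an estimate holds was counted on some computed cases of the class; for further cases it may hold less often.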